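Question: for the four-centre exchange `[H]/[N:2]=[CH:8]/C.[H]/N=[C:6](\C)[NH2:1]>>[H]/N=[C:6](\C)[NH:2][C@H:8](C)[NH2:1]`, what would a reader of the bare structures forecast for the barrier, for the two bonds at C6 and for the position of the transition state, and what does the calculation give for each item?

The forecaster could see the drawn structures, the list of bonds that change, the level of theory and the medium. No energy, no length and no bond order of the calculation was available to it. To name the molecules, partner A is `[H]/[N:2]=[CH:8]/C`, which bears N2 and C8, and partner B is `[H]/N=[C:6](\C)[NH2:1]`, which bears N1 and C6. As drawn, N1-C8 forms, C6-N2 forms and C6-N1 breaks. N1 carries two hydrogens on both sides of the arrow and N2 carries one hydrogen on both sides, so no proton moves. The reacting atoms N1, C6, N2 and C8 form a ring of four atoms at the transition state.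

The forecaster reasoned that an exchange of this kind through a four-membered array would be costly in the gas phase, and it reasoned that no lone pair could enter in a truly favourable geometry. It thought that the lone pair of the imino nitrogen on C6 could help to expel N1, which should keep the cost from being greater still. The forecaster judged that one amidine would be traded for a closely related one while an imine became a carbon bearing two nitrogens, so the step should be close to thermoneutral. The forecaster concluded that the transition state should therefore stand about midway along the path. At such a midpoint the bond between C6 and N1 was expected to be stretched beyond a normal single bond yet still unsevered. The bond between C6 and N2 was expected to be fairly short already, and the forecaster thought that the lone pair of the attacking nitrogen would help it.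

Now the calculation, beginning with geometry. The optimised saddle point has C6-N2 at 1.90 Å at the transition state, against C6-N2 at 1.38 Å at the product end of the path. On this forming bond, the blind forecast of 1.70 Å for C6-N2 at the transition state is 0.20 Å shorter than the calculated value. The departing amino group is found with C6-N1 at 1.57 Å, where the starting value is C6-N1 at 1.38 Å at the reactant end of the path. The blind forecast of 1.90 Å for C6-N1 at the transition state is 0.33 Å longer than the calculated value. The third bond of the exchange appears as N1-C8 at 1.57 Å.

For the energy a convention is needed: the level is B3LYP-D3(BJ)/def2-SVP in the gas phase and the energies are given in electronic energy, unless something else is named; a barrier is counted from the separated molecules. The climb to the four-membered saddle point comes out as a 50.4 kcal/mol barrier in electronic energy above the separated molecules at B3LYP-D3(BJ)/def2-SVP in the gas phase. As to its height, the blind forecast of 37.0 kcal/mol for the barrier in electronic energy above the separated molecules at B3LYP-D3(BJ)/def2-SVP in the gas phase lies 13.4 kcal/mol under the calculated value.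

What remains is how far the bonds have come, and here charges are IAO charges and bond orders are Wiberg bond orders in the IAO basis. Bond by bond, N1-C8 stands at 79% of its change in bond order at the transition state, C6-N2 stands at 40% of its change in bond order and C6-N1 stands at 32% of its change in bond order. Over the whole set, the three forming and breaking bonds have made 51% of their change in bond order on average. Regarding the place of the saddle point on the path, the blind forecast that the transition state would be central holds: the transition state is central.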